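Start at the reactant end, with two molecules and every bond as drawn: the ring compound `COc1cc[nH:8][c:1](=[O:3])c1` and one water molecule, `[OH2:9]`. The ring has six atoms. N8 carries H8, and its neighbour C1 carries O3 through a double bond. A methoxy group sits on another ring carbon, and none of its bonds appears in the drawn change. The water oxygen O9 holds H9.

Written out with labels, the change is `COc1cc[nH:8][c:1](=[O:3])c1.[OH2:9]>>COc1cc[n:8][c:1]([OH:3])c1.[OH2:9]`. The step drawn here, read from left to right, is a tautomerisation by a 1,3-proton shift over one relay molecule.

Compare the two sides atom by atom. H8 ends up on O9, and H9 ends up on O3. Two bonds form, H8-O9 and O3-H9, and two break, H8-N8 and O9-H9. C1-O3 drops to a single bond. Water goes in and water comes out, but O9 leaves with H8 in place of H9, and the ring nitrogen N8 is left with no hydrogen.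

For the bonds, bond orders are Wiberg bond orders in the IAO basis and charges are IAO charges. For the energies, read every energy as electronic energy at B3LYP-D3(BJ)/ma-def2-SVP (with p functions on hydrogen) in a conductor-like polarizable continuum model of water unless the sentence names something else, and every barrier as measured from the complex of the two partners; the geometries were optimised in that medium too.

Anyone pushing arrows here has to decide how to time the moves of H9. Do O3-H9 and O9-H9 change one after the other, or as a pair? Along the path O3-H9 and O9-H9 change together. Along the path the bonds change in one stage.

Now walk along the path. Where does the transition state lie? The transition state lies at 56% of the stretch of the path in which the bonds change. At that place, check H8 between N8 and O9, and H9 between O9 and O3. 56% of the way along the stretch of the path in which the bonds change the electronic energy at B3LYP-D3(BJ)/ma-def2-SVP (with p functions on hydrogen) in a conductor-like polarizable continuum model of water lies 15.7 kcal/mol above the complex of the two partners; H8-O9 measures 1.33 Å (bond order 0.35), O3-H9 measures 1.08 Å (0.57), H8-N8 measures 1.20 Å (0.54), O9-H9 measures 1.42 Å (0.30).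

How high is the climb? The calculation puts it at a barrier of 15.7 kcal/mol above the complex of the two partners, in electronic energy at B3LYP-D3(BJ)/ma-def2-SVP (with p functions on hydrogen) in a conductor-like polarizable continuum model of water. Beside it stands a barrier of 16.9 kcal/mol above the complex of the two partners, in electronic energy at ωB97M-V/def2-TZVP//B3LYP-D3(BJ)/ma-def2-SVP (with p functions on hydrogen) in a conductor-like polarizable continuum model of water.

How far have the changing bonds come at that place? Early or late is judged here by the bond orders: on average the four forming and breaking bonds have come 58% of their way at the transition state (early under 40%, late over 60%), which makes it central; the place on the way, in per cent of the stretch, is a second measure. Of the two new bonds, which has moved on further there? At the transition state, H8-O9 is less advanced than O3-H9. And of the two bonds that break, H8-N8 or O9-H9? At the transition state, H8-N8 is less advanced than O9-H9.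

Then read H8-O9 and O3-H9 once more. 97% of the way along the stretch of the path in which the bonds change the electronic energy at B3LYP-D3(BJ)/ma-def2-SVP (with p functions on hydrogen) in a conductor-like polarizable continuum model of water lies 7.5 kcal/mol above the complex of the two partners; H8-O9 measures 1.00 Å (bond order 0.69), O3-H9 measures 1.00 Å (0.71), H8-N8 measures 1.67 Å (0.18), O9-H9 measures 1.68 Å (0.15). For the whole step, the calculation finds a reaction energy between the minima at the two ends of the path, in electronic energy at B3LYP-D3(BJ)/ma-def2-SVP (with p functions on hydrogen) in a conductor-like polarizable continuum model of water that comes to 6.6 kcal/mol.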